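The forecaster could see the two structures, the bonds that change, the level and the medium. It saw no number of the calculation, whether energy, length or bond order. The reaction in question is `FC(F)(F)[C:2]([CH:6]=[CH2:5])=[CH2:4].Fc1cccc(C[CH:7]=[O:3])c1>>Fc1cccc(C[C@@H:7]2[CH2:4][C:2](C(F)(F)F)=[CH:6][CH2:5][O:3]2)c1`. As drawn, from left to right, this step is a hetero-Diels-Alder reaction of a diene with a heterodienophile. Here partner A is `[CH2:5]=[CH:6][C:2](=[CH2:4])C(F)(F)F`, which bears C2, C4, C5 and C6, and partner B is `[O:3]=[CH:7]Cc1cccc(F)c1`, which bears O3 and C7.

The structures can be read atom by atom. C4 is a methylene end bonded to C2, and C2 carries the trifluoromethyl group. C2 is also joined to C6, and the other neighbour of C6 is the methylene end C5. In partner B the carbonyl unit consists of C7 and O3, and C7 bears a methylene linked to the fluorinated benzene ring. The drawn product demands two new bonds: C4-C7 forms and C5-O3 forms. A ring of six atoms closes, running through O3, C7, C4, C2, C6 and C5. Within that ring C2-C6 rises to a double bond. Meanwhile C4-C2 drops to a single bond, C6-C5 drops to a single bond and C7-O3 drops to a single bond.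

The forecaster reasoned that the aldehyde was unactivated and a poor partner for this addition. It thought the trifluoromethyl group drained electron density from the diene. The forecaster judged that the two partners would not match in a complementary way. The cost of uniting two molecules in one ordered arrangement was expected to come on top of that. The barrier should then be high on both counts. The forecaster expected C4-C7 to be the advanced contact because carbon-carbon bond making should lead in uncatalysed carbonyl additions. The forecaster expected C5-O3 to stay long because donation from the oxygen lone pairs into the diene end should come later along the path. Overall it expected a transition state that was roughly central.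

The calculation can now be taken item by item. From here on, unless the sentence names something else, read every energy as free energy (harmonic, 1 atm) at ωB97M-V/def2-TZVP on geometries from B3LYP-D3(BJ)/def2-SVP in the gas phase and every barrier as measured from the separated molecules. The overall balance of the step comes to a reaction energy of -12.0 kcal/mol in free energy (harmonic, 1 atm) between the separate, relaxed molecules of the two sides at ωB97M-V/def2-TZVP//B3LYP-D3(BJ)/def2-SVP in the gas phase. The path passes through a saddle point of the exo approach, with the reacting atoms in a ring of six. That saddle point carries a single imaginary frequency of 540i cm-1. Along the path the bonds change in one stage.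

How high is the saddle point? The electronic surface alone shows a 17.2 kcal/mol barrier in electronic energy above the separated molecules at B3LYP-D3(BJ)/def2-SVP in the gas phase. Turning to free energy, keeping the structures of the saddle point and of the minima on both sides as B3LYP-D3(BJ)/def2-SVP gave them, the barrier in free energy (harmonic, 1 atm) above the separated molecules in the gas phase is 33.0 kcal/mol at B3LYP-D3(BJ)/def2-SVP, 36.0 kcal/mol at M06-2X/6-31G(d), 31.2 kcal/mol at PBE0-D3(BJ)/def2-SVP, 40.8 kcal/mol at ωB97X-D/def2-TZVP and 39.9 kcal/mol at ωB97M-V/def2-TZVP. The blind forecast of 33.0 kcal/mol for the barrier in free energy (harmonic, 1 atm) above the separated molecules at ωB97M-V/def2-TZVP//B3LYP-D3(BJ)/def2-SVP in the gas phase lies 6.9 kcal/mol under the calculated value.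

What do the two partners pay to reach that point? The electronic distortion energy of partner A at B3LYP-D3(BJ)/def2-SVP in the gas phase, 25.7 kcal/mol, is larger than that of partner B, 13.2 kcal/mol. Against these distortions stands an electronic interaction energy of -21.6 kcal/mol between the two distorted partners at the transition state at B3LYP-D3(BJ)/def2-SVP in the gas phase. What do the frontier orbitals of the separate partners offer? The gap from the HOMO of partner A to the LUMO of partner B at B3LYP-D3(BJ)/def2-SVP, 6.2 eV, is larger than the gap from the HOMO of partner B to the LUMO of partner A at B3LYP-D3(BJ)/def2-SVP, 5.3 eV.

How far apart do the reacting ends stand at the saddle point? The optimised structure has C4-C7 at 2.07 Å at the transition state. The forecast of 2.02 Å for C4-C7 is 0.05 Å shorter than the calculated value and counts as a hit. The other forming bond appears with C5-O3 at 2.03 Å. The forecast of 2.50 Å for C5-O3 is 0.47 Å longer than the calculated value. For scale, the finished ring has C4-C7 at 1.53 Å at the product end of the path and C5-O3 at 1.41 Å.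

The remaining question concerns the look of the transition state, and bond orders speak to it. Throughout, bond orders are Wiberg bond orders in the IAO basis and charges are IAO charges, at B3LYP-D3(BJ)/def2-SVP. The forming bonds show a C4-C7 bond order of 0.45 at the transition state and a C5-O3 bond order of 0.35. Within the former diene chain the computed structure has a C2-C6 bond order of 1.38, a C4-C2 bond order of 1.41 and a C6-C5 bond order of 1.47. The carbonyl unit shows a C7-O3 bond order of 1.46. The motion across the saddle point divides as well: of the stretching of the two forming bonds in the imaginary mode, C4-C7 makes up 60%, and of the stretching of the two forming bonds in the imaginary mode, C5-O3 makes up 40%. Measured against the whole path, C4-C7 has made 45% of its change in bond order at the transition state, and C5-O3 has made 36% of its change in bond order. On average the two forming bonds stand at 41% of their change in bond order. The blind forecast that the transition state would be central holds: the transition state is central.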